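Which bonds have to be made and broken in `Clc1ccc([CH:1]=[N+:9]=[N-:2])cc1.CS[CH:5]=[CH2:8]>>CS[C@H:5]1[C@@H:1](c2ccc(Cl)cc2)[N:9]=[N:2][CH2:8]1`, and what barrier does this step have?

The step drawn here, read from left to right, is a 1,3-dipolar cycloaddition of a diazo compound to an alkene.

Two bonds have to be made: C1-C5 and N2-C8. No bond breaks outright; the bonds that give way are double bonds. C1-N9, double in the drawn reactant, drops to a single bond, and C5-C8, the double bond of the alkene, drops to a single bond. N2-N9 is drawn as a double bond on both sides of the arrow, so the drawing shows no change there.

In the diazo partner, C1 bears one hydrogen and a benzene ring with chlorine in the para position to C1. N9 carries the formal positive charge, and the terminal N2 carries the formal negative charge. The alkene partner is methyl vinyl sulfide: C5 bears one hydrogen and the sulfur of the methylthio group, and C8 is the methylene end with two hydrogens. The labels give the pairing: the carbon end of the diazo unit, C1, meets the sulfur-bearing carbon C5, and the nitrogen end, N2, meets the methylene end C8.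

New in the product is a neutral five-membered ring of C1, N9, N2, C8 and C5, with no formal charges left on N2 and N9. C1 now bears the chlorophenyl ring, C5 the methylthio group, and each keeps one hydrogen; both are stereocentres, drawn with a defined configuration.

Both barriers are electronic energies in the gas phase, counted from the separated molecules, on geometries from B3LYP-D3(BJ)/def2-SVP.

This step's barrier is 25.1 kcal/mol at B3LYP/def2-SVP and 14.6 kcal/mol at B3LYP-D3(BJ)/def2-SVP: it moves by -10.5 kcal/mol.

That move has a median of -8.4 kcal/mol in its class (633 steps computed alike) and runs from -10.2 kcal/mol to -6.8 kcal/mol in eight of ten: this step lies under the lower end of that span.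

For a next step of this class computed alike: add the class's median to the barrier at B3LYP/def2-SVP and allow for 1.8 kcal/mol: so near the sum came to the barrier at B3LYP-D3(BJ)/def2-SVP in eight of ten or more of these steps.

Tried on this step: 16.7 kcal/mol expected, 14.6 kcal/mol found at B3LYP-D3(BJ)/def2-SVP: off by 2.1 kcal/mol, outside the allowance.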